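Start at the reactant end of the path, where no bond has begun to change. The whole step as drawn, with labels on the atoms that matter: `O=[c:5]1[o:1][c:6](-c2ccc(C3CCC3)s2)[n:9][s:8]1>>O=[C:5]=[O:1].c1cc([C:6]#[N+:9][S-:8])sc1C1CCC1`. As drawn, from left to right, this step is a loss of carbon dioxide from a 1,3,4-oxathiazol-2-one to a nitrile sulfide.

Notes on the reactant, `O=[c:5]1[o:1][c:6](-c2ccc(C3CCC3)s2)[n:9][s:8]1`. It is a single five-membered ring with a thiophene hanging off it. Walking round the ring: C5, O1, C6, N9, S8, then back to C5. C5 is the carbonyl carbon. Besides its exocyclic oxygen, which carries no label, it is bonded to the ring oxygen O1 on one side and the ring sulfur S8 on the other. C6 is the only ring atom with a carbon substituent: it is bonded to O1 and N9, and it carries the thiophene. That thiophene is attached through the carbon next to its own sulfur, and the carbon on the far side of that sulfur bears a cyclobutyl group. O1, N9 and S8 carry no substituent.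

Now the bond changes. Two bonds break: C6-O1 and S8-C5. No new bond forms between atoms that were unbonded. Cutting at both places splits one molecule into two.

The small fragment holds C5, O1 and the carbonyl oxygen, which makes carbon dioxide, `O=[C:5]=[O:1]`. C5-O1 rises to a double bond. The large fragment holds C6, N9 and S8, still attached to the thiophene: `[S-:8][N+:9]#[C:6]c1ccc(C2CCC2)s1`. C6-N9, the double bond of the ring, rises to a triple bond. The nitrogen-sulfur bond stays in place as a single bond, and the drawn product has a formal positive charge on N9 and a formal negative charge on S8. The reactant as drawn has no formal charges, and neither does carbon dioxide. The thiophene, its cyclobutyl group and the link from the thiophene to C6 all come through the step unchanged.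

Counted from the minimum at the reactant end of the path, the energies are electronic, at B3LYP-D3(BJ)/def2-SVP in the gas phase; how far a bond has come is measured by the share made of its change in Wiberg bond order from end to end of the path. The step has a barrier of 33.6 kcal/mol and a reaction energy of +7.8 kcal/mol. The saddle point in numbers: C6-O1 2.05 Å (bond order 0.27) and S8-C5 2.19 Å (bond order 0.53). On the mean the two breaking bonds have come 62% of their way at the saddle point; the 201 steps of its class computed alike show a median of 62%, eight of ten between 61% and 63%: this step lies at that median. Of these steps the half with a reaction energy of +8.4 kcal/mol or under has its saddle points at a median of 62%, the other half at 62%: within a point of each other: in this class the two halves do not part; this step is of the less uphill half. Three classes computed alike, in the order of their median reaction energies, each with that median and with the median of how far the bonds have come at its saddle points: 382 steps of the kind a 1,3-dipolar cycloaddition of a nitrile sulfide to an alkyne: -75.1 kcal/mol, 18%; 32 steps of the kind a 1,3-dipolar cycloaddition of a nitrone to a thiocarbonyl group: -15.2 kcal/mol, 34%; this step's own class, 201 steps: +8.4 kcal/mol, 62%. In 100 of every 100 steps of this step's class the bond that stands in C6-O1's place is further along at the saddle point than the one in S8-C5's, in 0 the other way round; in 0 the two are level or no call can be made; in this step C6-O1 is the further along. Eight of ten or more of the steps of this step's class keep within one point of its median; allow for as much on a next step of the class. With the geometries unchanged, a better level, ωB97M-V/def2-TZVP, gives this step a barrier of 41.6 kcal/mol and a reaction energy of +17.6 kcal/mol. At ωB97M-V/def2-TZVP the median reaction energy for this step's class would be about +17 kcal/mol in place of +8.4 kcal/mol. At ωB97M-V/def2-TZVP the median reaction energy for the 1,3-dipolar cycloaddition of a nitrile sulfide to an alkyne would be about -83 kcal/mol in place of -75.1 kcal/mol.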